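`N[C@H]1CCN(c2nc3n[cH:4][c:7](c(c3cc2F)O)[C:1](=[O:6])[N:5]([CH3:2])[CH2:3]CC(C)C)C1`

Two pyridine rings fused along a shared carbon-carbon edge form the core. A pyrrolidine ring bearing an amino group is joined through its nitrogen to one of these pyridine rings, on the carbon beside the ring nitrogen and beside the carbon holding fluorine. The other pyridine ring carries a hydroxyl group and, at C7, the amide carbonyl C1. The molecule is `N[C@H]1CCN(c2nc3n[cH:4][c:7](c(c3cc2F)O)[C:1](=[O:6])[N:5]([CH3:2])[CH2:3]CC(C)C)C1`. The moving part is C1-N5, the bond from carbonyl carbon C1 to amide nitrogen N5, which holds methyl C2 and a branched chain starting at C3. No bond forms or breaks: this is a rotation about the carbon-nitrogen bond in a tertiary amide. Atom C1 also holds O6 and stays bonded to ring carbon C7 throughout. A neural network potential named OrbMol v2 gave both energies and geometries.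

The forecaster reasoned that turning C1-N5 broke the overlap of the nitrogen lone pair with the carbonyl, leaving lost resonance as the main cost, with the nitrogen pyramidalising at the saddle and its substituents roughly perpendicular to the amide plane. It started from an ordinary tertiary aryl amide in the gas phase and took off a little for cross-conjugation with the ring and for crowding in the planar ground state. Two features then pushed the other way: the ring hydroxyl beside the amide could donate a hydrogen bond to O6, sharpening that oxygen's demand on the nitrogen, and the electron-poor fluorinated ring system withdrew density, partly offset by its amino and hydroxyl substituents. That hydrogen bond also held the carbonyl near the ring plane, pressing the nitrogen substituents against the hydrogen at C4 and giving a little back. Methyl C2 and the chain at C3 differed little near nitrogen, so the forecaster took the two end states as almost equal in energy. It settled on a barrier above the ordinary amide value, and on an axis stretching at the saddle toward a near single bond to a pyramidal nitrogen.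

What does the turn cost? The measure is gas-phase electronic energy, from the starting form, where nothing else is named. The rotation requires a climb of 13.2 kcal/mol in electronic energy to the saddle point. The path was traced from one starting conformer. The same path carries a barrier of 12.7 kcal/mol in free energy at 298 K, Grimme's treatment of low modes. For the barrier in electronic energy the guess stood at 17.0 kcal/mol, 3.8 kcal/mol too high. The potential was built to copy ωB97M-V/def2-TZVPD. The second minimum sits 1.0 kcal/mol above the first in electronic energy. In free energy at 298 K, the end minus the start is 0.6 kcal/mol. The second minimum faces a barrier of 12.2 kcal/mol in electronic energy for the way back.

C3 and C2 trade places: C3 is on the side of O6 in the starting form, C2 in the final form. In the starting form the dihedral angle O6-C1-N5-C3 is about 5°, at the top of the barrier 63°, in the final form about 150°. At the top of the barrier the torsion O6-C1-N5-C2 comes to -67°; it is about -160° in the starting form and about -10° in the final form. At the top of the barrier C3 and C2 straddle the carbonyl plane and lean toward O6. In the starting form C1-N5 is 1.35 Å, at the top of the barrier 1.43 Å, in the final form 1.36 Å. On the axis at the saddle point the forecaster said 1.44 Å, which is 0.01 Å too long. At the top of the barrier the sum of the three bond angles at N5 comes to about 340°; it is 359° in the starting form and 356° in the final form. In the starting form C1-O6 is 1.24 Å, at the top of the barrier 1.23 Å, in the final form 1.24 Å. C1-C7 turns as well on the way: the departure from flat about C1-C7 reads about 0° at the top of the barrier, against about 30° in the starting form and about 30° in the final form. Only one of the two paths over the top was followed.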